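One bond forms and three break in `C[Si](C)(C)c1cc[c:6](-[c:8]2[n:7][o:3][c:9](=O)[o:5]2)cc1>>C[Si](C)(C)c1cc[c:6]([N:7]=[C:8]=[O:5])cc1.O=[C:9]=[O:3]`: C6-N7 is the new bond, and C6-C8, N7-O3 and C9-O5 are lost. As drawn, from left to right, this step is a loss of carbon dioxide from a dioxazolone to an isocyanate (the Lossen type). The reactant as drawn bears a trimethylsilyl group on a benzene ring, which in turn carries a five-membered ring. The atoms of that heterocycle are C8, N7, O3, C9 and O5, with C6 of the benzene ring bonded to C8. In the products, C6 is bonded to N7. C8 stays bonded to N7 and O5, and C8-O5 gains double-bond character in the isocyanate. C9 stays bonded to O3, and O3-C9 rises to a double bond in carbon dioxide.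

The saddle point and the minima on both sides were optimised at B3LYP-D3(BJ)/def2-SVP, and each other level below is a single point on those geometries. How high does the saddle point stand above the reactant at each of these levels? How far does that figure shift from one level to the next? And what energy separates the two sides of the step? Throughout, barriers are counted from the reactant at its lowest located minimum; unless something else is named they are given in electronic energy, in the gas phase, at B3LYP-D3(BJ)/def2-SVP.

The shifts come before the barriers themselves. The first comparison changes the basis set alone: set against B3LYP-D3(BJ)/def2-SVP, B3LYP-D3(BJ)/def2-TZVP//B3LYP-D3(BJ)/def2-SVP lowers the barrier, counted from the reactant at its lowest located minimum, by 4.4 kcal/mol, both in electronic energy in the gas phase. Two further levels share one functional and differ in basis set. For the first of these, set against B3LYP-D3(BJ)/def2-SVP, M06-2X/6-311+G(d,p)//B3LYP-D3(BJ)/def2-SVP raises the barrier, counted from the reactant at its lowest located minimum, by 5.1 kcal/mol, both in electronic energy in the gas phase. For the second, set against B3LYP-D3(BJ)/def2-SVP, M06-2X/6-31G(d)//B3LYP-D3(BJ)/def2-SVP raises the barrier, counted from the reactant at its lowest located minimum, by 10.7 kcal/mol, both in electronic energy in the gas phase. One level remains, and for it set against B3LYP-D3(BJ)/def2-SVP, ωB97X-D/6-311+G(d,p)//B3LYP-D3(BJ)/def2-SVP raises the barrier, counted from the reactant at its lowest located minimum, by 1.1 kcal/mol, both in electronic energy in the gas phase.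

As for the barriers themselves, in the calculation with the saddle point and the minima on both sides kept as optimised at B3LYP-D3(BJ)/def2-SVP, the barrier in electronic energy above the reactant at its lowest located minimum in the gas phase comes to 42.1 kcal/mol at B3LYP-D3(BJ)/def2-SVP, 37.7 kcal/mol at B3LYP-D3(BJ)/def2-TZVP, 47.2 kcal/mol at M06-2X/6-311+G(d,p), 52.8 kcal/mol at M06-2X/6-31G(d) and 43.2 kcal/mol at ωB97X-D/6-311+G(d,p).

The two sides of the step, as separate molecules, are what remains. The calculation opens this series with a reaction energy in electronic energy between the separate, relaxed molecules of the two sides at B3LYP-D3(BJ)/def2-SVP in the gas phase that comes to -40.9 kcal/mol. In the same order of levels, the next entry is a reaction energy in electronic energy between the separate, relaxed molecules of the two sides at B3LYP-D3(BJ)/def2-TZVP//B3LYP-D3(BJ)/def2-SVP in the gas phase that comes to -44.7 kcal/mol. Then comes a reaction energy in electronic energy between the separate, relaxed molecules of the two sides at M06-2X/6-311+G(d,p)//B3LYP-D3(BJ)/def2-SVP in the gas phase that comes to -41.5 kcal/mol. Next stands a reaction energy in electronic energy between the separate, relaxed molecules of the two sides at M06-2X/6-31G(d)//B3LYP-D3(BJ)/def2-SVP in the gas phase that comes to -32.1 kcal/mol. The series closes with a reaction energy in electronic energy between the separate, relaxed molecules of the two sides at ωB97X-D/6-311+G(d,p)//B3LYP-D3(BJ)/def2-SVP in the gas phase that comes to -44.1 kcal/mol.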